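Three bonds have to be made or broken in `CC(=O)OC[CH2:4][C:8](C)(C)[Se@:6](C)=[O:9]>>CC(=O)OC[CH:4]=[C:8](C)C.C[Se:6][OH:9]`: H4-O9, H4-C4 and C8-Se6. H4-O9 forms, H4-C4 breaks and C8-Se6 breaks. Let us read the left side slowly. C4 carries H4 and is joined to C8, and C8 carries Se6 along with two methyl groups. Se6 holds O9 and a methyl group of its own. On its other side, C4 is joined to a methylene carbon that leads to the oxygen of the ester group. Now the right side: H4 has gone over to O9, O9 stays on Se6 in `C[Se]O`, and C4 and C8 stand in the alkene `CC(=O)OC[CH:4]=[C:8](C)C`. C4-C8 rises to a double bond, and Se6-O9 drops to a single bond. The step drawn here, read from left to right, is a selenoxide syn elimination.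

We have one set of structures to work with. The saddle point and the minima on both sides were optimised at B3LYP-D3(BJ)/def2-SVP, and every other level we talk about today is a single point on those geometries. That leaves some open questions on the board. How high is the barrier at each level? What reaction energy comes with each? And how far does each barrier stand from the value at the geometry's own level? What follows is electronic energy at B3LYP-D3(BJ)/def2-SVP in the gas phase, with each barrier counted from the minimum at the reactant end of the path, wherever nothing else is named.

We begin with a barrier of 13.5 kcal/mol above the minimum at the reactant end of the path, in electronic energy at B3LYP-D3(BJ)/def2-SVP in the gas phase. Now we keep the structures and take the single points in turn. The next one brings a barrier of 15.0 kcal/mol above the minimum at the reactant end of the path, in electronic energy at PBE0-D3(BJ)/def2-SVP//B3LYP-D3(BJ)/def2-SVP in the gas phase. Its partner on the other basis set brings a barrier of 17.5 kcal/mol above the minimum at the reactant end of the path, in electronic energy at PBE0-D3(BJ)/def2-TZVP//B3LYP-D3(BJ)/def2-SVP in the gas phase. The next pair of single points opens with a barrier of 18.5 kcal/mol above the minimum at the reactant end of the path, in electronic energy at ωB97X-D/def2-SVP//B3LYP-D3(BJ)/def2-SVP in the gas phase. The partner on the other basis set carries a barrier of 21.4 kcal/mol above the minimum at the reactant end of the path, in electronic energy at ωB97X-D/def2-TZVP//B3LYP-D3(BJ)/def2-SVP in the gas phase. One level remains on the board, with a barrier of 20.8 kcal/mol above the minimum at the reactant end of the path, in electronic energy at M06-2X/def2-TZVP//B3LYP-D3(BJ)/def2-SVP in the gas phase.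

Now the reaction energies, in the same sequence. We start from a -11.6 kcal/mol reaction energy between the minima at the two ends of the path, in electronic energy at B3LYP-D3(BJ)/def2-SVP in the gas phase. Next on the board stand a -7.9 kcal/mol reaction energy between the minima at the two ends of the path, in electronic energy at PBE0-D3(BJ)/def2-SVP//B3LYP-D3(BJ)/def2-SVP in the gas phase and a -6.0 kcal/mol reaction energy between the minima at the two ends of the path, in electronic energy at PBE0-D3(BJ)/def2-TZVP//B3LYP-D3(BJ)/def2-SVP in the gas phase. Then come a -11.2 kcal/mol reaction energy between the minima at the two ends of the path, in electronic energy at ωB97X-D/def2-SVP//B3LYP-D3(BJ)/def2-SVP in the gas phase and a -9.1 kcal/mol reaction energy between the minima at the two ends of the path, in electronic energy at ωB97X-D/def2-TZVP//B3LYP-D3(BJ)/def2-SVP in the gas phase. The remaining level closes the list with a -10.5 kcal/mol reaction energy between the minima at the two ends of the path, in electronic energy at M06-2X/def2-TZVP//B3LYP-D3(BJ)/def2-SVP in the gas phase.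

We can now set each barrier beside the one at the geometry's own level, and we keep the sequence. For the first single point, going from B3LYP-D3(BJ)/def2-SVP to PBE0-D3(BJ)/def2-SVP//B3LYP-D3(BJ)/def2-SVP, in electronic energy in the gas phase, raises the barrier, counted from the minimum at the reactant end of the path, by 1.5 kcal/mol. For its partner, going from B3LYP-D3(BJ)/def2-SVP to PBE0-D3(BJ)/def2-TZVP//B3LYP-D3(BJ)/def2-SVP, in electronic energy in the gas phase, raises the barrier, counted from the minimum at the reactant end of the path, by 4.0 kcal/mol. Moving on to the next pair, going from B3LYP-D3(BJ)/def2-SVP to ωB97X-D/def2-SVP//B3LYP-D3(BJ)/def2-SVP, in electronic energy in the gas phase, raises the barrier, counted from the minimum at the reactant end of the path, by 5.0 kcal/mol. For the partner there, going from B3LYP-D3(BJ)/def2-SVP to ωB97X-D/def2-TZVP//B3LYP-D3(BJ)/def2-SVP, in electronic energy in the gas phase, raises the barrier, counted from the minimum at the reactant end of the path, by 7.9 kcal/mol. And for the remaining level, going from B3LYP-D3(BJ)/def2-SVP to M06-2X/def2-TZVP//B3LYP-D3(BJ)/def2-SVP, in electronic energy in the gas phase, raises the barrier, counted from the minimum at the reactant end of the path, by 7.3 kcal/mol.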